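`[H]/[N:7]=[C:2](/ON)[C:4](C=C)=[O:9].[H][H]`

Look at the two structures with nothing but the drawing in hand. The forecaster's first thought was that the hydrogen molecule should add across the four-atom chain N7, C2, C4, O9 in a single ring-shaped event. You can read the bookkeeping straight off the drawing. Ha-Hb breaks, O9-Ha forms and N7-Hb forms. In the drawn product the double bond stands between C2 and C4, the C2-N7 and C4-O9 double bonds have become single, and both heteroatoms carry a new hydrogen.

What would that cost? The forecaster reasoned that the hydrogen molecule should be a poor partner, because its bond is strong and its one occupied orbital is small and hard to polarize. It thought that the heteroatom ends would help somewhat, since oxygen could take one hydrogen as a protic end while nitrogen took the other. The forecaster judged that the aminooxy group and the vinyl group would matter only slightly, since they were thought to lie outside the ring of transfer. The barrier it expected was that of an uncatalysed hydrogen addition.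

And the geometry? The forecaster expected the bond within the hydrogen molecule to be stretched but still intact at the saddle point, because it thought that this breaking would trail the making of the new bonds. The bond to nitrogen should stand roughly midway, it reasoned. The forecaster assumed that the product would not lie strongly below the reactants, so it expected a saddle point in the middle of the path.

Now turn to the calculation, and settle the names before anything else: partner A is `[H][H]`, which bears Ha and Hb, and partner B is `[H]/[N:7]=[C:2](/ON)[C:4](=[O:9])C=C`, which bears C2, C4, N7 and O9. The reacting atoms form a ring of six atoms at the saddle point, and along the path the bonds change in one stage. The optimised saddle point has a single imaginary frequency of 1971i cm-1.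

How long is the bond inside partner A there? It starts with Ha-Hb measuring 0.76 Å at the reactant end of the path, and the saddle point shows Ha-Hb measuring 1.02 Å at the transition state. On this length, the forecast of 1.05 Å for Ha-Hb came out 0.03 Å too long, which counts as a hit.

What about the nitrogen end? The computed structure has N7-Hb measuring 1.50 Å, against N7-Hb measuring 1.02 Å at the product end of the path. The blind forecast of 1.45 Å for N7-Hb at the transition state came out 0.05 Å too short, which counts as a hit. The oxygen end, for completeness, comes with O9-Ha measuring 1.28 Å.

How far along has the system come? You need a convention here: by bond order is meant the Wiberg bond order in the IAO basis, by charge the IAO charge, at B3LYP-D3(BJ)/def2-SVP. With that settled, Ha-Hb stands at 58% of its change in bond order at the transition state, and O9-Ha stands at 51% of its change in bond order. At nitrogen, N7-Hb stands at 42% of its change in bond order. On this measure, the guess that the breaking of Ha-Hb would trail the making of the new bonds does not hold. Over the set, the three forming and breaking bonds have made 50% of their change in bond order on average. As to where the saddle point sits on the path, the blind forecast that the transition state would be central holds: the transition state is central.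

That leaves the energy, and again a convention comes before the number: barriers are counted from the separated molecules; unless something else is named they are given in electronic energy, in the gas phase, at ωB97M-V/def2-TZVP//B3LYP-D3(BJ)/def2-SVP. Where does the cost go? You can split it between the partners, and the 17.0 kcal/mol of electronic energy to distort partner A, the 25.8 kcal/mol of electronic energy to distort partner B and the electronic interaction energy of 4.7 kcal/mol between them add up to the barrier of 47.5 kcal/mol in electronic energy above the separated molecules at B3LYP-D3(BJ)/def2-SVP in the gas phase. Between the two, the electronic distortion energy of partner B at B3LYP-D3(BJ)/def2-SVP in the gas phase, 25.8 kcal/mol, is larger than that of partner A, 17.0 kcal/mol. Another functional on the same structures yields a barrier of 55.4 kcal/mol in electronic energy above the separated molecules at M06-2X/def2-TZVP//B3LYP-D3(BJ)/def2-SVP in the gas phase. The reference value for this case is a barrier of 55.6 kcal/mol in electronic energy above the separated molecules at ωB97M-V/def2-TZVP//B3LYP-D3(BJ)/def2-SVP in the gas phase. Set against that number, the blind forecast of 40.0 kcal/mol for the barrier in electronic energy above the separated molecules at ωB97M-V/def2-TZVP//B3LYP-D3(BJ)/def2-SVP in the gas phase came out 15.6 kcal/mol too low.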